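`C[c:8]1[n:3][n:5][cH:1][n:10][n:7]1.C[Se][CH:11]=[CH2:6]`

Start with what hangs on the reacting carbons: a methyl group on C8 and a hydrogen on C1 in the ring, a methylseleno group and a hydrogen on C11 and two hydrogens on C6 in the alkene, as drawn in `C[c:8]1[n:3][n:5][cH:1][n:10][n:7]1.C[Se][CH:11]=[CH2:6]>>C[Se][C@H:11]1[C@@:8]2(C)[N:3]=[N:5][C@H:1]([N:10]=[N:7]2)[CH2:6]1`. As drawn, from left to right, this step is a Diels-Alder reaction of an azine with an alkene.

The azine is a six-membered ring of four nitrogens and two carbons. Going round it from C8, the atoms run N3, N5, C1, N10, N7 and back to C8, so two nitrogens separate C8 from C1 on each path. C8 has N3 and N7 as neighbours; C1 has N5 and N10. The alkene is a two-carbon unit: C11 carries the selenium, that selenium carries a methyl group, and C6 is the methylene end.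

Two bonds form, both between carbons. C8-C11 joins the methyl-bearing ring carbon to the selenium-bearing alkene carbon, and C1-C6 joins the ring's hydrogen-bearing carbon to the methylene end. No bond breaks as drawn; the remaining changes are in bond order. C11-C6 drops to a single bond. C8-N3, C8-N7, C1-N5 and C1-N10 each drop to a single bond as well. N3-N5 and N7-N10 each rise to a double bond.

New in the product is a bridged bicycle: C8 and C1 are now bridgeheads, linked by three two-atom bridges, N3-N5, N7-N10 and C11-C6. C8 bears its methyl group, C1 its hydrogen, C11 its selenium group and one hydrogen, and C6 two hydrogens.

B3LYP-D3(BJ)/def2-SVP, gas phase, for energies, geometries and harmonic frequencies alike; in this class two molecules meet at the saddle point, and both barriers count from the separated molecules. Vibrations keep half a quantum each even at absolute zero: the zero-point energy; its change on the way to the saddle point goes into the barrier. This reaction's barrier: 8.7 kcal/mol in electronic energy, 10.6 kcal/mol with zero-point energy; the correction is +1.9 kcal/mol. In the 223 reactions counted for this class the median correction is +1.8 kcal/mol, four in five from +1.5 kcal/mol to +2.1 kcal/mol. Adding 1.8 kcal/mol to the electronic barrier of each of these reactions gave the one with zero-point energy to within 0.3 kcal/mol in at least four cases in five: the margin to keep. Here: 8.7 kcal/mol plus 1.8 kcal/mol makes 10.5 kcal/mol, against 10.6 kcal/mol computed: 0.1 kcal/mol apart, inside the margin.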